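The bonds to be made and broken are read off `CN(C)c1ccc(C[S:9][O:7][CH2:8][C:4]#[CH:1])cc1>>CN(C)c1ccc(C[S@:9]([CH:1]=[C:4]=[CH2:8])=[O:7])cc1`: C1-S9 forms and C8-O7 breaks. As drawn, from left to right, this step is a [2,3]-sigmatropic rearrangement of a propargylic sulfenate to an allenyl sulfoxide. The two molecules are isomers. In the reactant, S9 has two single bonds, one to O7 and one to a methylene group. That methylene group links S9 to a benzene ring, and the ring carries a dimethylamino group para to it. On its other side O7 is bonded to C8, a methylene carbon with two hydrogens. C8 is joined by a single bond to C4, and C4 by a triple bond to C1, the terminal alkyne carbon, which bears one hydrogen. S9 and C1 stand at the two ends of a five-atom chain running through O7, C8 and C4. In the product, S9 carries three groups: O7, C1 and the methylene group of the benzene ring. O7 is terminal and bonded to S9 alone, and O7-S9 rises to a double bond. C4-C8 also rises to a double bond. C1-C4, drawn triple in the reactant, is drawn double in the product. C4 is the middle carbon of an allene unit and bears no hydrogen; C8 is the methylene end of that unit, and C1 is the end that bears S9 and one hydrogen. S9 is a stereocentre in the product, drawn with one defined configuration. Both levels are run on one set of geometries, from B3LYP-D3(BJ)/def2-SVP; the comparison is of electronic energies in the gas phase; reaction energies are differences between the reactant and the product, each at its lowest located minimum. For this step the calculation gives a reaction energy of 2.1 kcal/mol at B3LYP-D3(BJ)/def2-SVP and of -9.5 kcal/mol at B3LYP-D3(BJ)/def2-TZVP, a shift of -11.6 kcal/mol; the two levels give the reaction energy opposite signs. For this class (89 counted steps), the shift has a median of -11.8 kcal/mol, eight of ten from -12.8 kcal/mol to -11.3 kcal/mol; among those counted, this step lies inside that span. On a further step of the class, its reaction energy at B3LYP-D3(BJ)/def2-SVP less 11.8 kcal/mol stands for the one at B3LYP-D3(BJ)/def2-TZVP, allowing 1.0 kcal/mol, as far as that span reaches from the median; that margin is on the change of level alone. On this step: 2.1 kcal/mol less 11.8 kcal/mol gives -9.7 kcal/mol; the calculation at B3LYP-D3(BJ)/def2-TZVP has -9.5 kcal/mol, a gap of 0.2 kcal/mol, inside the margin.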